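Start with the frontier orbitals, and first meet the two molecules that own them: partner A is `Cl[C:4]#[N+:1][N-:5]c1ccccc1`, which bears N1, C4 and N5, and partner B is `[CH2:6]=[N:7]CC#N`, which bears C6 and N7. You find the HOMO of partner A at -6.1 eV at B3LYP-D3(BJ)/def2-SVP and the LUMO of partner A at -2.4 eV at B3LYP-D3(BJ)/def2-SVP. On the other side stand the HOMO of partner B at -7.7 eV at B3LYP-D3(BJ)/def2-SVP and the LUMO of partner B at -0.9 eV at B3LYP-D3(BJ)/def2-SVP. Which pairing of HOMO and LUMO lies closer? Here, the gap from the HOMO of partner A to the LUMO of partner B at B3LYP-D3(BJ)/def2-SVP, 5.2 eV, and the gap from the HOMO of partner B to the LUMO of partner A at B3LYP-D3(BJ)/def2-SVP, 5.3 eV, are about the same.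

Now write out the whole step: `Cl[C:4]#[N+:1][N-:5]c1ccccc1.N#CC[N:7]=[CH2:6]>>N#CC[N:7]1[C:4](Cl)=[N:1][N:5](c2ccccc2)[CH2:6]1`. As drawn, from left to right, this step is a 1,3-dipolar cycloaddition of a nitrile imine to an imine.

What can you read off the drawing? Chlorine stands on C4, the phenyl ring on N5, and a methylene carrying a cyano group on N7. The ring of the product has five atoms: N7, C4, N1, N5 and C6. Two bonds must form to close it, C4-N7 and N5-C6. C4-N1 is drawn triple on the left and double on the right, and N7-C6 drops to a single bond. How far have the two new bonds come at the saddle point, and what does it cost to get there?

Take the saddle point, which has a single imaginary frequency of 212i cm-1. There you find lengths of 2.20 Å for C4-N7 and 2.43 Å for N5-C6 at the transition state. And at the other end of the path? The optimised product has C4-N7 at 1.40 Å at the product end of the path and N5-C6 at 1.46 Å. To count progress, you need a measure: bond orders are Wiberg bond orders in the IAO basis and charges are IAO charges. In those terms, on average the two forming bonds stand at 19% of their change in bond order at the transition state. How even is the bond making? The calculation reports a synchronicity of 0.91 at the transition state. Does anything lie between the two ends apart from this saddle point? Here the path runs in one stage. And where does it stand between them? The transition state is early.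

Now for the energies. Unless something else is named, an energy here is an electronic energy at B3LYP-D3(BJ)/def2-SVP in the gas phase, and a barrier is counted from the complex of the two partners. What does it cost to bend each partner? Here the electronic distortion energy of partner A at B3LYP-D3(BJ)/def2-SVP in the gas phase, 8.1 kcal/mol, is larger than that of partner B, 3.0 kcal/mol. Once bent, the partners meet with an electronic interaction energy of -13.0 kcal/mol between the two distorted partners at the transition state at B3LYP-D3(BJ)/def2-SVP in the gas phase. How high is the climb? The calculation gives a 6.3 kcal/mol barrier in electronic energy above the complex of the two partners at B3LYP-D3(BJ)/def2-SVP in the gas phase. And where does the step end? The path closes with a reaction energy of -57.3 kcal/mol in electronic energy between the minima at the two ends of the path at B3LYP-D3(BJ)/def2-SVP in the gas phase.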